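`C[Si](C)(C)C[C:6](=O)[O:2]/[CH:4]=[CH:3]\[CH:1]=[N:9]\C>>C[Si](C)(C)C[C:6](=O)[N:9](C)/[CH:1]=[CH:3]\[CH:4]=[O:2]`

`C/[N:9]=[CH:1]/[CH:3]=[CH:4]\[O:2][C:6](=O)CC#N>>C[N:9](/[CH:1]=[CH:3]\[CH:4]=[O:2])[C:6](=O)CC#N`

The two reactions shown share their class: either one, taken from left to right as drawn, is a 1,5-shift of an acyl group from oxygen to nitrogen.

One group separates the two structures: C6 carries a (trimethylsilyl)methyl group in the (trimethylsilyl)methyl member and a cyanomethyl group in the cyanomethyl member. Everything else in these notes applies to both reactions. Left-hand side: one open-chain molecule, an ester in which O2 links C6 to the chain C4, C3, C1, with a C3-C4 double bond and an N9-C1 double bond at the imine end. Right-hand side: again one open-chain molecule, now a tertiary amide, with N9 bonded to its methyl, to C1 and to C6, and with C4 as an aldehyde carbon. The right-hand side has a new bond, N9-C6, and O2-C6 is lost. Along the chain, N9-C1 drops to a single bond, C1-C3 rises to a double bond, C3-C4 drops to a single bond, and C4-O2 rises to a double bond. Now the changed group: it sits directly on C6, an atom whose bonds change, on both sides. On the left-hand side its neighbour across C6 is O2; on the right-hand side it is N9. The group's methylene carbon is the atom bonded to C6, and the trimethylsilyl or cyano end stands beyond that carbon.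

The structures of reactants and products were optimised once, at B3LYP-D3(BJ)/def2-SVP, and their harmonic frequencies come from that level too; neither the level nor the medium changes: each number is a reaction energy at B3LYP-D3(BJ)/def2-SVP in the gas phase; which member has the lower, that is the more negative, reaction energy is said only for differences above 1.0 kcal/mol; right-hand side less left-hand side, taken between the reactant and the product, each at its lowest located minimum: that is either member's reaction energy; in the free energies the temperature is 298.15 K and each molecule is an ideal gas at 1 atm.

For the reaction energy in electronic energy the calculation returns -6.1 kcal/mol for the (trimethylsilyl)methyl member and -8.5 kcal/mol for the cyanomethyl member: the cyanomethyl member is lower in reaction energy by 2.4 kcal/mol.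

Taken in free energy, the reaction energy is -4.3 kcal/mol in the (trimethylsilyl)methyl member's case and -6.6 kcal/mol in the cyanomethyl member's, so that the cyanomethyl member lies 2.3 kcal/mol lower.

Run the cyanomethyl member's reaction forwards and the (trimethylsilyl)methyl member's backwards, on paper: the energy of that exchange is the cyanomethyl member's reaction energy less the (trimethylsilyl)methyl member's.

The shifts from electronic energy to free energy are +1.8 kcal/mol (the (trimethylsilyl)methyl member) and +1.9 kcal/mol (the cyanomethyl member); the difference was -2.4 kcal/mol and becomes -2.3 kcal/mol: a change of 0.1 kcal/mol.

From 148 reactions of this class 169 pairs were formed and counted: a reaction energy shifts by 1.5 kcal/mol in the median, a difference by 0.6 kcal/mol (sizes only); eight in ten differences change by 1.1 kcal/mol at most; ranking is possible in electronic energy for 108 pairs: in free energy the ranking comes out the same in 98, opposite in none, too close to call in 10; this pair is one of the pairs counted for the class.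

If a pair is a new one of this class, the difference in electronic energy serves as the estimate in free energy, to within 1.1 kcal/mol eight times out of ten; the ranking is kept in 98 of 108 ranked pairs; single reaction energies are shifted at least twice as much, 1.5 kcal/mol against 0.6 kcal/mol in the median; what is measured is the change of the kind of energy, not the error of the harmonic treatment.

This pair: a change of 0.1 kcal/mol in the difference, within the 1.1 kcal/mol that covers eight pairs in ten; the cyanomethyl member stays the lower member, in electronic energy and in free energy.

How often such an estimate holds was counted on some computed cases of the class; for further cases it may hold less often.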